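I start from the drawn step: `[Pd+:3]([c:6]1cnc(nc1)Oc1ccc(cc1)[C@H](CC(=O)O)C#CC)(<-[OH:4][B-:5](O)([c:2]1cccs1)O)<-[P:1](C1CCCCC1)(C1CCCCC1)C1CCCCC1>>[Pd:3]([c:2]1cccs1)(<-[OH:4][B:5](O)O)(<-[P:1](C1CCCCC1)(C1CCCCC1)C1CCCCC1)[c:6]1cnc(Oc2ccc([C@@H](C#CC)CC(O)=O)cc2)nc1`. I walk in from the acid end. A carboxylic acid chain meets the stereocentre, which also holds a propynyl group. A benzene ring follows, then an ether oxygen, then a pyrimidine ring, whose C6 sits on Pd3. Pd3 carries tricyclohexylphosphine through P1. O4 also sits on Pd3, and it links B5. B5 also holds two hydroxyl groups and the thienyl ring through C2. The drawing leaves it out, but C2 bridges B5 and Pd3 from the start. The step is an aryl transfer from boron to palladium (a transmetalation). Pd3-C2 forms and C2-B5 breaks. Behind the coordinates and energies stands OrbMol v2 (a neural network potential).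

The forecaster saw only the drawing and took palladium for a cationic centre, made strongly electrophilic by the electron-poor pyrimidinyl group. It regarded the anionic, four-coordinate borate as the carrier of an electron-rich thienyl group, a very good migrating group. With the hydroxyl bridge through O4 in place and C2 already touching the metal, it judged most of the organisational cost paid in the starting minimum. What remained looked to it like a four-membered shift, and the ring strain and the lost carbon-boron bond suggested a modest barrier. It expected a clearly downhill step, as a zwitterionic charge separation in the gas phase collapsed into a neutral diorganopalladium complex carrying weakly bound boric acid, though the weak O4 donor gave back some of the gain. An exothermic step with a small barrier pointed it to a fairly early saddle point, with C2 only a little beyond contact with palladium and the bond to boron only moderately stretched.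

The potential was fitted to ωB97M-V/def2-TZVPD. I look first at the metal. Around Pd3, C2 faces P1 and O4 faces C6 at the saddle. Pd3-C2 runs from 2.32 Å in the form it leaves to 2.13 Å at the saddle and to 2.03 Å in the form it reaches. For the forming bond at the transition state the guess was 2.25 Å, 0.12 Å too long. In the form it leaves C2-B5 is 1.65 Å, at the transition state 2.01 Å. For the breaking bond at the saddle point the forecast was 1.85 Å, 0.16 Å too short. The angle C2-Pd3-O4 reads 79° at the saddle point, against 68° in the form it leaves and 87° in the form it reaches. Pd3-O4 is 2.14 Å in the form it leaves and 2.17 Å at the saddle. B5-O4 stands at 1.47 Å at the saddle point, against 1.54 Å in the form it leaves and 1.40 Å in the form it reaches. Pd3-P1 measures 2.31 Å in the transition structure, against 2.27 Å in the form it leaves and 2.38 Å in the form it reaches.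

I turn to the energy. The measure is gas-phase electronic energy, from the starting minimum. I find a saddle point 10.0 kcal/mol above the start. The path began from a single initial conformer. For the barrier the forecast stood at 7.0 kcal/mol, 3.0 kcal/mol too low. The step ends 1.1 kcal/mol below its start. That leaves a barrier of 11.1 kcal/mol for the way back. The guess for end minus start, -17.0 kcal/mol, proved 15.9 kcal/mol too low. No further arrangement of the groups round palladium was computed.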